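Student: What has to happen to the bonds in `C[N:5]=[N+:6]=[N-:8].CC(=O)O[CH:3]=[CH2:9]>>CC(=O)O[C@H:3]1[N:8]=[N:6][N:5](C)[CH2:9]1`?

Tutor: Two bonds have to form, N5-C9 and N8-C3, and no drawn bond breaks outright. C9-C3 drops to a single bond, and so does N5-N6. Now look at what sits around these atoms. N5 carries the methyl group, C3 carries the oxygen of the ester group, and C9 is a methylene end. N6 stands between N5 and N8 and gains no new partner. The product is a ring of five atoms. The step drawn here, read from left to right, is a 1,3-dipolar cycloaddition of an azide to an alkene. Partner A is `C[N:5]=[N+:6]=[N-:8]`, which bears N5, N6 and N8, and partner B is `[CH2:9]=[CH:3]OC(C)=O`, which bears C3 and C9.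

Start at the transition state: how long are the two new bonds there? The optimised structure has N5-C9 at 2.11 Å and N8-C3 at 2.17 Å at the transition state. At the far end of the path stand an N5-C9 distance of 1.46 Å at the product end of the path and an N8-C3 distance of 1.48 Å.

Bond orders are Wiberg bond orders in the IAO basis and charges are IAO charges, at B3LYP-D3(BJ)/def2-SVP. How far has each new bond come? The saddle point carries a bond order of 0.36 for N5-C9 at the transition state and a bond order of 0.34 for N8-C3. N5-C9 has covered 37% of the way to its product bond order, and N8-C3 has covered 34% of the way to its product bond order. At the transition state, N5-C9 and N8-C3 are about equally far along. And the bonds already present in the partners? The same structure has a bond order of 1.44 for N5-N6 at the transition state, a bond order of 1.53 for C9-C3 and a bond order of 2.10 for N6-N8. Where does this point lie on the path? The transition state is early, and along the path the bonds change in one stage.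

Now the energies. Unless the sentence names something else, read every energy as free energy (harmonic, 1 atm) at ωB97M-V/def2-TZVP on geometries from B3LYP-D3(BJ)/def2-SVP in the gas phase and every barrier as measured from the complex of the two partners. How high is the climb? The calculation finds a barrier that comes to 26.7 kcal/mol in free energy (harmonic, 1 atm) above the complex of the two partners at ωB97M-V/def2-TZVP//B3LYP-D3(BJ)/def2-SVP in the gas phase.

What does it cost to bend each partner into shape? Here the electronic distortion energy of partner B at B3LYP-D3(BJ)/def2-SVP in the gas phase, 10.9 kcal/mol, is smaller than that of partner A, 21.4 kcal/mol. Against that cost stands an electronic interaction energy of -17.5 kcal/mol between the two distorted partners at the transition state at B3LYP-D3(BJ)/def2-SVP in the gas phase.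

And where does the step end? The path closes with a reaction energy of -21.5 kcal/mol in free energy (harmonic, 1 atm) between the minima at the two ends of the path at ωB97M-V/def2-TZVP//B3LYP-D3(BJ)/def2-SVP in the gas phase.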